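The reactant `C[C:4](/[CH:6]=[C:5](\C)N)=[C:2](/N)O` is a chain of four reacting carbons, bonded C2 to C4, C4 to C6 and C6 to C5. C2 bears an amino group and a hydroxy group. C4 bears a methyl group, C6 a hydrogen, and C5 a methyl group and an amino group. As drawn, C2-C4 and C5-C6 are double bonds and C4-C6 is a single bond. The product `C[C:4]1=[CH:6][C:5](C)(N)[C:2]1(N)O` is one molecule with a ring of four carbons. Set side by side, the two drawings say what has to change. C2-C5 forms between the two outer carbons of the chain. C2-C4 drops to a single bond, and C5-C6 drops to a single bond. C4-C6 rises to a double bond. No bond breaks, and the reacting atoms form a ring of four atoms at the saddle point.

The forecaster reasoned that the amino and hydroxy groups on the outer carbons are conjugated with the pi system and stabilise the open form. It reasoned that this stabilisation would be gone in the product, where these carbons are saturated ring atoms. The closure was therefore expected to cost energy, and the barrier was expected to stand above that of an unsubstituted diene. Against this, the forecaster thought that the heteroatom groups would soften the pi bonds at the carbons that must rotate, so that the twist should come cheaper. For the geometry, the forecaster pictured a new bond still long at the saddle point, and it expected the two fully substituted outer carbons to keep somewhat further apart than in a bare diene.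

How close are the two outer carbons at the saddle point? The calculation gives C2-C5 at 2.18 Å at the transition state. On this distance: the forecast of 2.16 Å for C2-C5 came out 0.02 Å too short, which counts as a hit. For what follows, charges are IAO charges and bond orders are Wiberg bond orders in the IAO basis, at B3LYP-D3(BJ)/def2-SVP on the data set's geometries. The calculation finds a bond order of 0.40 for C2-C5 at the transition state, and C2-C5 has made 42% of its change in bond order. Around the rest of the four-atom ring it gives a bond order of 1.23 for C2-C4, a bond order of 1.53 for C4-C6 and a bond order of 1.25 for C5-C6. On where the saddle point stands between the two sides: this is a central transition state.

How high is the barrier? For the energies, energies are given in electronic energy at B3LYP-D3/TZVP in the gas phase, unless something else is named, and a barrier is counted from the reactant as the data set optimised it on its own. Bond orders and charges are ours, at B3LYP-D3(BJ)/def2-SVP on the geometries of the RGD1 data set; the energies are that set's own, at B3LYP-D3/TZVP; the set assigned the saddle point to this reaction with a trained classifier, and it reports no path followed from it at a DFT level. The calculation gives a barrier of 38.5 kcal/mol in electronic energy at B3LYP-D3/TZVP in the gas phase (above the reactant as the data set optimised it on its own). On the height of the barrier: the blind forecast of 42.0 kcal/mol for the barrier in electronic energy at B3LYP-D3/TZVP in the gas phase (above the reactant as the data set optimised it on its own) came out 3.5 kcal/mol too high. Comparing the two sides, the calculation gives a reaction energy in electronic energy at B3LYP-D3/TZVP in the gas phase (between the molecules of the two sides, each as the data set optimised it on its own) that comes to 17.4 kcal/mol. For the ring opening, the way back, it gives a reverse barrier in electronic energy at B3LYP-D3/TZVP in the gas phase (above the product as the data set optimised it on its own) that comes to 21.1 kcal/mol.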